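`CO[C:10]1=[CH:11][C@@H:7]2[O:4][C:5](=O)[C@@:2]1(C(F)(F)F)[CH:8]=[CH:6]2>>O=[C:5]=[O:4].CO[c:10]1[c:2](C(F)(F)F)[cH:8][cH:6][cH:7][cH:11]1`

`CO[C@:2]12[CH:8]=[CH:6][C@H:7]([O:4][C:5]1=O)[CH:11]=[C:10]2OC>>CO[c:2]1[cH:8][cH:6][cH:7][cH:11][c:10]1OC.O=[C:5]=[O:4]`

The pair shown is made of two reactions of a single class: each time, from left to right as drawn, a retro-Diels-Alder loss of carbon dioxide from the bicyclic adduct of a 2-pyrone and an alkyne.

The single change between the two structures is the group on C2: a trifluoromethyl group in the trifluoromethyl member, a methoxy group in the methoxy member. On the left-hand side of each reaction stands one molecule, a bicyclic lactone whose bridgehead atoms C2 and C7 are linked by three bridges of two atoms each. C8 and C6 form one bridge, joined by a double bond. C10 and C11 form another, also joined by a double bond, with a methoxy group on C10. C5 and O4 form the third, and C5 carries a carbonyl oxygen. On the right-hand side stand two molecules: carbon dioxide, made of C5, O4 and that carbonyl oxygen, and a benzene ring of C2, C8, C6, C7, C11 and C10.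

In both reactions C2-C5 and C7-O4 are gone on the right-hand side, and no pair of atoms unbonded on the left-hand side is bonded there. O4-C5 rises to a double bond. C2-C8, C2-C10, C6-C7 and C7-C11 gain double-bond character, and C8-C6 and C10-C11, drawn double on the left-hand side, are bonds of the benzene ring on the right-hand side.

On the left-hand side the changed group stands on C2, an atom of the lost bond C2-C5. On the right-hand side it stands on the ring carbon C2, next to C10 with its methoxy group.

The reaction energies compared are electronic ones, from the single level B3LYP-D3(BJ)/def2-SVP; right-hand side less left-hand side, taken between the separate, relaxed molecules of the two sides: that is either member's reaction energy; which member has the lower, that is the more negative, reaction energy is said only for differences above 1.0 kcal/mol; the four numbers rest on the structures optimised in the gas phase.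

For the reaction energy in the gas phase the calculation returns -49.0 kcal/mol for the trifluoromethyl member and -48.9 kcal/mol for the methoxy member; with a difference of 0.1 kcal/mol no lower member is named.

In a conductor-like polarizable continuum model of acetonitrile, -46.4 kcal/mol is computed as the reaction energy of the trifluoromethyl member, -47.8 kcal/mol as that of the methoxy member, so that the methoxy member lies 1.4 kcal/mol lower.

Subtracting the trifluoromethyl member's reaction energy from the methoxy member's gives the energy of a formal exchange: the methoxy member's reaction forwards, the trifluoromethyl member's backwards.

The step from the gas phase to the conductor-like model of acetonitrile changes the reaction energy of the trifluoromethyl member by +2.6 kcal/mol and that of the methoxy member by +1.1 kcal/mol; with its sign, the difference is +0.1 kcal/mol before and -1.4 kcal/mol after the change, 1.5 kcal/mol apart.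

The count for this class covers 326 pairs built from 245 reactions: this change of medium shifts a reaction energy by 3.1 kcal/mol and the difference within a pair by 0.3 kcal/mol, median sizes; in eight pairs out of ten the difference changes by at most 0.5 kcal/mol; of 247 pairs with a lower member in the gas phase, that member is still the lower in the conductor-like model of acetonitrile in 234, the other one in none, and the call is too close in 13; this pair is one of the pairs counted for the class.

On a further pair from this class, estimate the difference in the conductor-like model of acetonitrile by the one in the gas phase; eight times out of ten the two lie within 0.5 kcal/mol; of the 247 ranked pairs the ranking survives in 234; a difference changes by 0.3 kcal/mol in the median, a reaction energy on its own shifts by 3.1 kcal/mol: at least twice as much; agreement between the two settings is counted; the accuracy of the continuum model is a separate matter.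

This pair: a change of 1.5 kcal/mol in the difference, outside the 0.5 kcal/mol that covers eight pairs in ten; no ranking can be given in the gas phase; in the conductor-like model of acetonitrile the methoxy member is the lower.

How often such an estimate holds was counted on some computed cases of the class; for further cases it may hold less often.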